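A: The forecaster thought first of the oxygen anion in `c1cccc(c1)-c1ccc([c:9]([O-:6])c1-c1ccccc1)C=O.Fc1ccc(cc1)[CH2:5][Br:2]>>c1cc(ccc1)-c1[c:9]([O:6][CH2:5]c2ccc(F)cc2)c(C=O)ccc1-c1ccccc1.[Br-:2]` as a much softened nucleophile.

B: What is the step, as drawn?

A: In kind, the step is a substitution of halide by an aryloxide.

A: O6-C5 forms and C5-Br2 breaks. The substrate carries O6, and the fluorobenzyl bromide carries C5 and Br2.

B: Softened by what?

A: The forecaster reasoned that the charge spreads into the ring and onto the formyl group beside O6. It reasoned that this oxygen would be less reactive than a plain phenoxide. The forecaster argued that charge would have to gather on O6 again at the transition state, at a cost in energy.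

B: And the other partner?

A: The forecaster thought the electrophile would help. It expected the benzylic carbon C5 to ease the transition state through overlap with its aryl ring, and it judged bromide a good leaving group. The para fluorine was expected to have little net effect.

B: Where did that leave the barrier?

A: The forecaster inferred a value for it from these opposing influences.

B: And the two changing bonds at the transition state?

A: The forecaster expected a weak, delocalised nucleophile to leave O6-C5 long there. It expected C5-Br2 to be stretched beyond its length in the reactant.

B: What does the calculation give?

A: OrbMol v2 (a neural network potential) gave energies and geometries. Gas-phase electronic energy is meant, measured from the complex of the two partners, unless noted.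

B: How high is the step?

A: The computation yields a 17.3 kcal/mol barrier. The blind forecast of 12.0 kcal/mol for the barrier turned out 5.3 kcal/mol too low. One starting conformer underlies the barrier.

B: What does the saddle point look like?

A: The geometry around C5 has an angle O6-C5-Br2 of 164° in the transition state. Wiberg bond orders and charges were taken from GFN2-xTB. The transition state has O6-C5 with a bond order of 0.31 in the transition structure and C5-Br2 with a bond order of 0.45, beside C9-O6 with a bond order of 1.34.

B: What about the charge on the two partners?

A: The substrate has given up charge at the transition state, and the fluorobenzyl bromide has taken up charge at the saddle point.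

B: Now the lengths, with the bromide side.

A: The optimised structures show a C5-Br2 distance of 1.98 Å at the path's start and C5-Br2 at 2.51 Å at the transition state. The guess of 2.37 Å for C5-Br2 ended up 0.14 Å too short.

B: And the oxygen side?

A: Here the computed structures have O6-C5 of length 1.46 Å in the path's last minimum and O6-C5 at 2.02 Å at the saddle. The forecast of 2.08 Å for O6-C5 came out 0.06 Å too long. The potential imitates ωB97M-V in def2-TZVPD.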